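`C/[N+:2]([CH2-:8])=[CH:4]/[C:1](C)=O.CC[C:5]#[C:6]C>>CC[C:5]1=[C:6](C)[CH2:8][N:2](C)[C@H:4]1[C:1](C)=O`

`C/[N+:2]([CH2-:8])=[CH:4]/[C:1](C)=O.C[C:6]#[C:5]CO>>C[N:2]1[CH2:8][C:6](C)=[C:5](CO)[C@H:4]1[C:1](C)=O`

Read from left to right, both reactions drawn here are of one class: each is a 1,3-dipolar cycloaddition of an azomethine ylide to an alkyne.

Both the ethyl member and the hydroxymethyl member start from one azomethine ylide. Its nitrogen N2 carries a methyl group and a positive formal charge, and it is joined to two further carbons: C8, a methylene end with a negative formal charge, and C4, bound to N2 by a double bond. C4 holds one hydrogen and an acetyl group, attached through C1. The partner in each member is an internal alkyne with the triple bond C5-C6, and C6 carries a methyl group. In both reactions two bonds form, C4-C5 and C8-C6, and none breaks. C5-C6 is drawn as a triple bond in the alkyne and as a double bond in the product. N2 is drawn neutral in the product, with single bonds to C4, C8 and its methyl group. The one group that is changed sits on C5, an atom of the new bond C4-C5: an ethyl group in the ethyl member, a hydroxymethyl group in the hydroxymethyl member. Each product holds a five-membered ring with one nitrogen atom. That ring runs N2, C8, C6, C5, C4, and C4 keeps the acetyl group.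

Both levels use one set of geometries, optimised at B3LYP-D3(BJ)/def2-SVP; two barriers that lie 1.0 kcal/mol or less apart count as too close to call; the numbers compared are electronic energies in the gas phase; both members' barriers are counted from the separated molecules.

At M06-2X/def2-TZVP one finds a barrier of 10.1 kcal/mol for the ethyl member and of 7.6 kcal/mol for the hydroxymethyl member; the gap is 2.5 kcal/mol, and the lower barrier is the hydroxymethyl member's.

At ωB97M-V/def2-TZVP the calculation gives 9.2 kcal/mol for the ethyl member and 6.9 kcal/mol for the hydroxymethyl member; the hydroxymethyl member's is the lower by 2.3 kcal/mol.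

With the change of level the ethyl member's barrier moves by -0.9 kcal/mol and the hydroxymethyl member's by -0.7 kcal/mol: the gap (the hydroxymethyl member's barrier less the ethyl member's) goes from -2.5 kcal/mol to -2.3 kcal/mol and so moves by 0.2 kcal/mol.

Across 120 counted pairs of 121 reactions in this class, a barrier's move has a median size of 0.7 kcal/mol, a gap's move one of 0.2 kcal/mol, and eight of ten gaps move by no more than 0.3 kcal/mol; the order that is called at M06-2X/def2-TZVP, in 74 pairs, stands at ωB97M-V/def2-TZVP in 67, is turned round in none and is too close to call in 7; this pair is one of those counted.

If a further pair of this class is in question, the gap at ωB97M-V/def2-TZVP is usually found within 0.3 kcal/mol of the gap at M06-2X/def2-TZVP; a barrier by itself moves by 0.7 kcal/mol in the median, at least twice as far as a gap (0.2 kcal/mol); none of these numbers says how accurate either level is.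

Here the gap moves by 0.2 kcal/mol, which is within the allowance of 0.3 kcal/mol; the hydroxymethyl member has the lower barrier at M06-2X/def2-TZVP and at ωB97M-V/def2-TZVP alike: the order holds.

How often such an estimate holds was counted on some computed cases of the class; for further cases it may hold less often.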